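Which bonds have to be made and broken here, and between which labelled atoms? Read them off the reaction: `CC(=O)[C:1]([CH:5]=[CH2:3])=[N+:6]=[N-:9]>>CC(=O)[C:1]1=[CH:5][CH2:3][N:9]=[N:6]1`. The step drawn here, read from left to right, is a 1,5-electrocyclisation of a vinyldiazo compound to a 3H-pyrazole. You have one new bond to make, C3-N9, and none to break. What is the reactant? It is an open chain: C1 is the diazo carbon, joined to N6, and N6 is joined to the terminal N9; N6 carries the formal plus charge and N9 the formal minus charge. C1 also bears the acetyl group and the vinyl group, C5 and C3, with C3 as the methylene end. What else changes? C3-C5 drops to a single bond, and C5-C1 rises to a double bond. What is new in the product? A five-membered ring of C1, C5, C3, N9 and N6, free of formal charges, in which N9 now bears C3 and C1 holds N6 by a single bond. In this class one molecule passes through the saddle point; level, geometries and harmonic frequencies: B3LYP-D3(BJ)/def2-SVP, gas phase; both barriers count from the reactant at its lowest located minimum. A barrier with zero-point energy is the electronic barrier plus the change in the energy that vibrations retain at absolute zero. With zero-point energy the barrier of this step reads 27.2 kcal/mol, in electronic energy 28.2 kcal/mol: they differ by the correction, -1.0 kcal/mol. -1.0 kcal/mol is the median correction over 74 of the class's steps, and -1.2 kcal/mol to -0.8 kcal/mol holds four in five of them; the step told here lies inside that range. The rule to carry over: electronic barrier less 1.0 kcal/mol gives the barrier with zero-point energy, within 0.2 kcal/mol for at least four in five counted steps. Here: 27.2 kcal/mol with the median correction, 27.2 kcal/mol by the calculation: 0.0 kcal/mol apart, inside the margin.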